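The forecaster could see the structures, the bonds that change, the level and the medium, and it saw no number of the calculation. The step as drawn is `CC(n1cc(c2c1ncc(c2)[CH:2]=[O:6])C#N)(C)C.O=[C:4]([C@H]1[N:5](CCC1)[C:1]1=[CH:10]COCC1)[OH:11]>>O1C[C@H:10]([C@@H:2]([OH:6])c2cnc3c(c(C#N)cn3C(C)(C)C)c2)/[C:1](=[N+:5]2\[C@@H](CCC2)[C:4](=O)[O-:11])CC1`. The step is an addition of a proline enamine to an aldehyde. In the substrate, C2 is the aldehyde carbon and O6 its oxygen. The aldehyde group stands on a pyridine ring fused to a pyrrole ring, and that pyrrole ring carries a cyano group and a tert-butyl group. In the pyranone proline enamine, N5 is the proline nitrogen and is joined to C1 of a six-membered ring with one ring oxygen. C1 and C10 are doubly bonded, and the proline ring carries the acid group, with H11 on O11. Between the two sides C2-C10 forms, O6-H11 forms and H11-O11 breaks. C2-O6 and C1-C10 each drop to a single bond, and N5-C1 becomes double. The product carries a formal positive charge on N5 and a formal negative charge on O11.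

The forecaster pictured one concerted event through a compact cycle, with C10 adding to C2 and H11 moving from O11 to O6. It reasoned that the ring bearing the aldehyde was electron-poor and should make C2 more electrophilic. The forecaster judged that the ether oxygen should slightly reduce the nucleophilicity of the enamine. The forecaster assumed that the partners were held together before reaction and that the barrier should be mainly electronic. It argued that in the gas phase only the proton transfer should keep the transition state from becoming strongly ionic. From this the forecaster inferred one value for the barrier. The forecaster reasoned that O6 should gain alkoxide character as C2-C10 shortened and should pull H11 toward itself. It reasoned that carbon-carbon bond formation should come first and the proton transfer second. H11 was expected to sit near the centre between the two oxygens and slightly closer to O11.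

Coordinates and energies come from OrbMol v2, which is a neural network potential. In what follows, gas-phase free energy (298 K and 1 atm, low modes treated after Grimme) is meant, counted from the complex of the two partners. The calculation yields a 20.2 kcal/mol barrier, and the blind guess of 14.0 kcal/mol for the barrier turned out 6.2 kcal/mol too low. The step as a whole carries a 10.3 kcal/mol reaction energy, between the minima at either end. Only one starting arrangement and conformer of the partners was followed.

The new carbon-carbon bond shows C2-C10 at 1.97 Å at the saddle, against a C2-C10 distance of 1.59 Å at the product end. Here Wiberg bond orders stem from GFN2-xTB. The optimised saddle point has a C2-C10 bond order of 0.45 at the saddle point, beside a C2-O6 bond order of 1.36. In the enamine part the same structure has a C1-C10 bond order of 1.28 and an N5-C1 bond order of 1.42. The acid group contributes an O11-C4 bond order of 1.29. The two bonds to H11 carry an H11-O11 bond order of 0.55 and an O6-H11 bond order of 0.29.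

For the acid's own bond to the proton, the computed structures have H11-O11 of length 0.98 Å at the start of the path and an H11-O11 distance of 1.10 Å in the transition state. The forecast of 1.20 Å for H11-O11 turned out 0.10 Å too long. On the aldehyde oxygen the saddle point has an O6-H11 separation of 1.32 Å in the transition structure, against an O6-H11 distance of 1.00 Å at the path's end. The blind guess of 1.23 Å for O6-H11 in the transition state ended up 0.09 Å too short. The potential approximates ωB97M-V in def2-TZVPD. The energy of the saddle point was lowered by three tenths of a kcal/mol, to agree with DFT on steps of this kind.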